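We want two new bonds in `C[C:6](C)=[S+:3][O-:1].COC(=O)[C:8](SC)=[CH2:4]>>COC(=O)[C@:8]1(SC)[C:6](C)(C)[S:3][O:1][CH2:4]1`: C6-C8 and O1-C4. No bond breaks as drawn. C6-S3 drops to a single bond, and C8-C4 drops to a single bond. As drawn, from left to right, this step is a 1,3-dipolar cycloaddition of a sulfine (a thiocarbonyl oxide) to an alkene.

Let us read the partners on the board. C6 carries two methyl groups and is joined to S3, which bears a formal positive charge, and S3 is joined to O1, which bears a formal negative charge. On the other partner, C8 carries the ester group and the methylthio group, and C4 is the methylene end. Closing both new bonds gives a ring of five atoms in the product, running C8, C6, S3, O1, C4 and back to C8, and neither formal charge remains.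

The saddle point and the minima on both sides were optimised at B3LYP-D3(BJ)/def2-SVP. At the saddle point the reacting atoms form a ring of five atoms, and the arrangement is endo, with the ester carbonyl group s-trans to the reacting C8-C4 double bond. Every other level here is a single point on those geometries. How high does this saddle point stand above the separated molecules? And how far apart do the levels place that number? Barriers are counted from the separated molecules; unless something else is named they are given in electronic energy, in the gas phase, at B3LYP-D3(BJ)/def2-SVP.

We take the single points in turn, one functional and then the other, and within the second, one basis set and then the other. In electronic energy in the gas phase, the change from B3LYP-D3(BJ)/def2-SVP to M06-2X/6-31G(d)//B3LYP-D3(BJ)/def2-SVP raises the barrier, counted from the separated molecules, by 4.5 kcal/mol. Next, in electronic energy in the gas phase, the change from B3LYP-D3(BJ)/def2-SVP to ωB97X-D/6-311+G(d,p)//B3LYP-D3(BJ)/def2-SVP raises the barrier, counted from the separated molecules, by 10.7 kcal/mol. For the third single point, in electronic energy in the gas phase, the change from B3LYP-D3(BJ)/def2-SVP to ωB97X-D/def2-TZVP//B3LYP-D3(BJ)/def2-SVP raises the barrier, counted from the separated molecules, by 17.3 kcal/mol.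

What are the barriers themselves? On the geometries optimised at B3LYP-D3(BJ)/def2-SVP, the saddle point's and those of the minima on both sides, the barrier in electronic energy above the separated molecules in the gas phase comes to 4.9 kcal/mol at B3LYP-D3(BJ)/def2-SVP, 9.4 kcal/mol at M06-2X/6-31G(d), 15.6 kcal/mol at ωB97X-D/6-311+G(d,p) and 22.2 kcal/mol at ωB97X-D/def2-TZVP.

Now the two ends of the path, reactants and the five-membered ring. The calculation has a reaction energy in electronic energy between the separate, relaxed molecules of the two sides at B3LYP-D3(BJ)/def2-SVP in the gas phase that comes to -34.2 kcal/mol. The first single point brings a reaction energy in electronic energy between the separate, relaxed molecules of the two sides at M06-2X/6-31G(d)//B3LYP-D3(BJ)/def2-SVP in the gas phase that comes to -41.5 kcal/mol. The second has a reaction energy in electronic energy between the separate, relaxed molecules of the two sides at ωB97X-D/6-311+G(d,p)//B3LYP-D3(BJ)/def2-SVP in the gas phase that comes to -31.4 kcal/mol. We finish the column on the board with a reaction energy in electronic energy between the separate, relaxed molecules of the two sides at ωB97X-D/def2-TZVP//B3LYP-D3(BJ)/def2-SVP in the gas phase that comes to -20.2 kcal/mol.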